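Start with what the forecaster had in front of it: the two drawn structures, the bonds that change, and the question. It had no geometry, no energy, no bond order. You are in the same position for the next few minutes, so look at the reactant, `CC(N[CH:1]([NH2:7])[CH3:5])[C:3](C)=[CH2:6]`, and the product, `CC(N[CH:1]=[CH2:5])[C:3](C)([CH3:6])[NH2:7]`.

What has to happen? The amino nitrogen N7 sits on C1, and C1 also carries the methyl carbon C5. Elsewhere in the same molecule stands the alkene made of C3 and C6. C1-N7 breaks and C3-N7 forms, so the amino group changes its carbon. C5-H5 breaks and C6-H5 forms, so a hydrogen changes its carbon too. C1-C5 rises to a double bond, and C3-C6 drops to a single bond. Count the reacting atoms round, N7, C1, C5, H5, C6, C3, and you have a ring of six atoms at the transition state.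

How did the forecaster get from there to a barrier? The forecaster reasoned that two strong single bonds would have to loosen with no polarising group nearby to help. It thought that the lone pair of the neighbouring secondary amine should ease the departure of N7 somewhat. The transfer of a heavy group along with a hydrogen was still expected to be costly. The forecaster judged that the overall energy change should be slight, so it expected a transition state midway along the path. It pictured H5 about equidistant between its two carbons, with the new bond to C6 expected to be stretched beyond a normal one. It also thought that the heavy atom would trail the hydrogen, so that the bond from C1 to N7 should be strongly stretched.

Now the optimised saddle point, one bond after the other. Where is the hydrogen? The structure has C6-H5 measuring 1.51 Å at the transition state and C5-H5 measuring 1.45 Å. On the forming bond, the forecast of 1.40 Å for C6-H5 came out 0.11 Å too short, which counts as a hit.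

And the nitrogen? The bond to its old carbon starts as C1-N7 measuring 1.47 Å at the reactant end of the path. At the saddle point you find C1-N7 measuring 1.58 Å at the transition state, beside C3-N7 measuring 1.56 Å. The forecast of 2.05 Å for C1-N7 came out 0.47 Å too long.

How far have the bonds come? A convention is needed here: by bond order is meant the Wiberg bond order in the IAO basis, by charge the IAO charge, at B3LYP-D3(BJ)/def2-SVP. For the two bonds to nitrogen, C3-N7 has covered 83% of the way to its product bond order at the transition state, while C1-N7 has covered 16% of the way to its product bond order. For the hydrogen, at the transition state, C5-H5 and C6-H5 are about equally far along. Over the whole set, the four forming and breaking bonds have made 49% of their change in bond order on average at the transition state. As for the place of the saddle point on the path, the blind forecast that the transition state would be central holds: the saddle point is central.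

That leaves the energy, and again a convention: unless something else is named, an energy here is an electronic energy at ωB97M-V/def2-TZVP on geometries from B3LYP-D3(BJ)/def2-SVP in the gas phase, and a barrier is counted from the minimum at the reactant end of the path. The two ends of the path are separated by a reaction energy of -3.9 kcal/mol in electronic energy between the minima at the two ends of the path at ωB97M-V/def2-TZVP//B3LYP-D3(BJ)/def2-SVP in the gas phase. How high is the climb between them? The calculation finds a barrier in electronic energy above the minimum at the reactant end of the path at ωB97M-V/def2-TZVP//B3LYP-D3(BJ)/def2-SVP in the gas phase that comes to 71.1 kcal/mol. The blind forecast of 45.0 kcal/mol for the barrier in electronic energy above the minimum at the reactant end of the path at ωB97M-V/def2-TZVP//B3LYP-D3(BJ)/def2-SVP in the gas phase came out 26.1 kcal/mol too low.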